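At the reactant end of the path, every bond stands as drawn in the nitrile oxide `CC[C:8]#[N+:4][O-:7]` and the alkene `C[C:2](Cl)=[CH2:3]`. The step leads to `CC[C:8]1=[N:4][O:7][C@@:2](C)(Cl)[CH2:3]1`. The step drawn here, read from left to right, is a 1,3-dipolar cycloaddition of a nitrile oxide to an alkene.

In the nitrile oxide, C8 bears an ethyl group and is drawn with a triple bond to N4. N4 carries a positive formal charge and is joined to O7, which carries a negative formal charge. C8 and O7 are thus the two ends of the chain C8, N4, O7. In the alkene, C2 bears chlorine and a methyl group, and C3 is the methylene end of the double bond. Two bonds form: C8-C3 at the methylene end, and O7-C2 at the carbon that bears chlorine. C3-C2 drops to a single bond. C8-N4, drawn triple on the left, is drawn double on the right, and the formal charges on N4 and O7 are absent from the drawn product. That product holds a five-membered ring, with C2 as a stereocentre and the ethyl group still on C8. In the transition state, the reacting atoms form a ring of five atoms.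

For the numbers along the path, here the level is B3LYP-D3(BJ)/def2-SVP in the gas phase, energies are told in electronic energy and a barrier is measured from the complex of the two partners, save where something else is named. In addition, the charges are IAO charges and the bond orders are of Wiberg's kind, in the IAO basis.

The pairs to watch are C8 with C3 and O7 with C2. The point at 25% of the stretch of the path in which the bonds change has an electronic energy at B3LYP-D3(BJ)/def2-SVP in the gas phase of 17.2 kcal/mol above the complex of the two partners, with 2.22 Å for C8-C3 (bond order 0.26), 2.45 Å for O7-C2 (0.16).

Where does the transition state lie? The transition state comes at 28% of the stretch of the path in which the bonds change. How high is that saddle point? The calculation finds a barrier that comes to 17.4 kcal/mol above the complex of the two partners, in electronic energy at B3LYP-D3(BJ)/def2-SVP in the gas phase. Beside it stands a barrier that comes to 19.8 kcal/mol above the complex of the two partners, in electronic energy at ωB97M-V/def2-TZVP//B3LYP-D3(BJ)/def2-SVP in the gas phase. How far have the bond changes come at this saddle point? Judged by how far the bond changes have come at the transition state, 25% on average (under 40% early, over 60% late), the transition state is early; the per cent of the stretch says where it lies on the way, which is another measure.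

Do C8-C3 and O7-C2 change together or one after the other? Along the path C8-C3 changes before O7-C2. In numbers, C8-C3 reaches half of its change at 39% of the stretch of the path in which the bonds change, and O7-C2 reaches half of its change at 59% of that stretch. Along the path the bonds change in one stage.

The same two pairs, C8 with C3 and O7 with C2, now close the ring of the drawn product. The point at 100% of the stretch of the path in which the bonds change has an electronic energy at B3LYP-D3(BJ)/def2-SVP in the gas phase of 34.7 kcal/mol below the complex of the two partners, with 1.53 Å for C8-C3 (bond order 0.99), 1.52 Å for O7-C2 (0.90). At 100% of that stretch the path is not yet at its end: the energy there lies 5.0 kcal/mol above the minimum at the product end of the path. The step as a whole comes with a -39.7 kcal/mol reaction energy between the minima at the two ends of the path, in electronic energy at B3LYP-D3(BJ)/def2-SVP in the gas phase. On the same geometries the more reliable ωB97M-V/def2-TZVP gives this step a reaction energy of -48.2 kcal/mol.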